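Notes to self on a blind forecast and how it compares with the calculation. On seeing the structures, the forecaster thought of a cycloaddition in which both new bonds would be made through one transition state. Here is the labelled reaction: `[CH:6]#[N+:1][CH2-:8].CC(=O)O[CH:5]=[C:9](C)C>>CC(=O)O[C@@H:5]1[CH2:8][N:1]=[CH:6][C:9]1(C)C`. To fix the names, partner A is `[CH:6]#[N+:1][CH2-:8]`, which bears N1, C6 and C8, and partner B is `CC(=O)O[CH:5]=[C:9](C)C`, which bears C5 and C9. Reading the drawing: C6-C9 forms and C8-C5 forms, and a five-membered ring results. C9 carries two methyl groups and C5 carries the acetoxy group. In partner A, N1 sits between C6 and C8, with the formal negative charge drawn on C8.

For the barrier, the forecaster reasoned that the filled orbital of partner A meeting the empty orbital of partner B would be the interaction that matters. It thought this pairing would be poorly matched to an alkene of this kind, so the barrier was expected to sit above what a better suited alkene would give. The forecaster judged that the dipole's own reactivity should still keep the barrier from climbing out of reach.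

For the geometry, the forecaster pictured C8 as the nucleophilic end, which would reach toward C5, but probably mistook the ends, as in a simple nitrile ylide the more nucleophilic one is usually the nitrile carbon, here C6. It reasoned that any positive character developing at C9 would be supported by the two methyl groups (probably the wrong polarity, as a nucleophile adding to C5 would build negative character at C9), so C8-C5 was expected to be the shorter contact at the saddle point. The forecaster argued that C6-C9 would suffer from the two methyl groups at C9 and from what it had taken to be the weaker nucleophilicity of C6, so this contact was expected to stay longer.

For the position, the forecaster reasoned that a reaction releasing so much energy should have an early transition state, with both forming bonds expected to be still long.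

Now to what the calculation has, geometry at the start. The optimised saddle point has C6-C9 at 2.37 Å at the transition state. The forecast of 2.55 Å for C6-C9 is 0.18 Å longer than the calculated value. The other contact comes out as C8-C5 at 2.44 Å. On this second distance, the forecast of 2.15 Å for C8-C5 is 0.29 Å shorter than the calculated value. The guess that C8-C5 would be the shorter contact did not hold. For reference, the ring ends with C6-C9 at 1.53 Å at the product end of the path and C8-C5 at 1.54 Å. The saddle point is characterised by a single imaginary frequency of 457i cm-1.

Next, how far the bonding has come. A note on definitions: the charges are IAO charges and the bond orders are of Wiberg's kind, in the IAO basis, at B3LYP-D3(BJ)/def2-SVP. In these terms, C6-C9 has made 26% of its change in bond order at the transition state, and C8-C5 has made 26% of its change in bond order. The alkene bond appears as C9-C5 with a bond order of 1.57, and the dipole shows N1-C8 with a bond order of 1.44. Concerning where the saddle point lies on the path, the blind forecast that the transition state would be early holds: the saddle point is early.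

Then the orbitals, worth keeping for later. Computed for the two pairings, the gap from the HOMO of partner B to the LUMO of partner A at B3LYP-D3(BJ)/def2-SVP, 5.9 eV, is larger than the gap from the HOMO of partner A to the LUMO of partner B at B3LYP-D3(BJ)/def2-SVP, 5.5 eV. On charge flow, partner A has given up 0.08 e of charge at the transition state.

Finally the energies. Convention: barriers are counted from the separated molecules; unless something else is named they are given in electronic energy, in the gas phase, at M06-2X/def2-TZVP//B3LYP-D3(BJ)/def2-SVP. The ring formation comes with a reaction energy of -71.6 kcal/mol in electronic energy between the separate, relaxed molecules of the two sides at M06-2X/def2-TZVP//B3LYP-D3(BJ)/def2-SVP in the gas phase. Splitting the climb at the geometry level into its parts, the 13.0 kcal/mol of electronic energy to distort partner A, the 8.0 kcal/mol of electronic energy to distort partner B and the electronic interaction energy of -13.0 kcal/mol between them add up to the barrier of 8.0 kcal/mol in electronic energy above the separated molecules at B3LYP-D3(BJ)/def2-SVP in the gas phase. The single-point calculation on that geometry yields an 11.0 kcal/mol barrier in electronic energy above the separated molecules at M06-2X/def2-TZVP//B3LYP-D3(BJ)/def2-SVP in the gas phase. The blind forecast of 11.0 kcal/mol for the barrier in electronic energy above the separated molecules at M06-2X/def2-TZVP//B3LYP-D3(BJ)/def2-SVP in the gas phase is exactly the calculated value and counts as a hit.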